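`COc1ccccc1[C:9]1=[C:7](C)[CH2:8][S@:6](=O)[O:1][CH2:5]1>>COc1ccccc1[C:9]([C:7](C)=[CH2:8])=[CH2:5].O=[S:6]=[O:1]`

`COC(=O)[C:9]1=[C:7](C)[CH2:8][S@@:6](=O)[O:1][CH2:5]1>>COC(=O)[C:9]([C:7](C)=[CH2:8])=[CH2:5].O=[S:6]=[O:1]`

Taken from left to right as drawn, each of the two reactions is a retro-hetero-Diels-Alder loss of sulfur dioxide from a sultine to a diene.

The 2-methoxyphenyl member and the methoxycarbonyl member share one six-membered ring on the left-hand side, made up of C9, C7, C8, S6, O1 and C5, with a double bond between C9 and C7, a methyl group on C7 and a second oxygen on S6. On the right-hand side of each stand two separate molecules: a diene whose chain runs C5, C9, C7, C8, and sulfur dioxide, which holds S6 and O1.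

Two ring bonds are gone on the right-hand side: C8-S6 breaks, and C5-O1 breaks. The ring is open, and neither S6 nor O1 is bonded to carbon. C8-C7 rises to a double bond. C9-C5 rises to a double bond. O1-S6 rises to a double bond. C7-C9 drops to a single bond.

The one group changed is the substituent on C9. In the 2-methoxyphenyl member it is a benzene ring, bonded to C9 through the ring carbon next to the one bearing the methoxy group. In the methoxycarbonyl member it is an ester group, bonded to C9 through its carbonyl carbon. On both sides the group stands on C9, an atom whose bonds change: a ring carbon on the left-hand side, an inner carbon of the diene on the right-hand side. The bond C5-O1 begins at C5, a neighbour of C9. The bond C8-S6 begins at C8, a neighbour of C7 and so further off.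

The four reaction energies are computed at B3LYP-D3(BJ)/def2-SVP for the gas phase; two reaction energies within 1.0 kcal/mol of each other are too close to call; otherwise the more negative one is named as the lower; structures are not part of the comparison: reactants and products are those of B3LYP-D3(BJ)/def2-SVP, and so are the harmonic frequencies; one definition serves both members: right-hand side less left-hand side, taken between the separate, relaxed molecules of the two sides; each free energy is that of ideal gases at 1 atm and 298.15 K; where one molecule becomes two, vibration is traded for the free motion of a further molecule, and the entropy so gained puts the reaction energy in free energy below the electronic one.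

The 2-methoxyphenyl member has a reaction energy of 18.4 kcal/mol in electronic energy, the methoxycarbonyl member one of 16.9 kcal/mol: the methoxycarbonyl member is lower in reaction energy by 1.5 kcal/mol.

Taken in free energy, the reaction energy is 2.2 kcal/mol in the 2-methoxyphenyl member's case and 1.0 kcal/mol in the methoxycarbonyl member's, so that the methoxycarbonyl member lies 1.2 kcal/mol lower.

The difference, the methoxycarbonyl member's reaction energy less the 2-methoxyphenyl member's, is itself a reaction energy: that of a formal exchange, the methoxycarbonyl member's reaction run forwards and the 2-methoxyphenyl member's run backwards.

The shifts from electronic energy to free energy are -16.2 kcal/mol (the 2-methoxyphenyl member) and -15.9 kcal/mol (the methoxycarbonyl member); the difference between the two changes by 0.3 kcal/mol, from -1.5 kcal/mol to -1.2 kcal/mol.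

For 306 counted pairs from 266 reactions of the class, one reaction energy shifts by 16.2 kcal/mol and a pair's difference by 0.4 kcal/mol (median sizes); in eight pairs out of ten the difference changes by 0.7 kcal/mol at most; a lower member can be named in electronic energy in 159 pairs: in free energy the same member is lower in 138, the other in none, and the call is too close in 21; the pairs counted for the class include this pair.

If a further pair from the class is to be judged, no correction is applied: the difference in electronic energy is taken over in free energy, and eight times out of ten that misses by 0.7 kcal/mol or less; in 138 of the 159 ranked pairs the lower member stays the same; one reaction energy alone shifts by 16.2 kcal/mol in the median, at least double the 0.4 kcal/mol of a difference; whether the harmonic treatment is right in itself, these counts do not say.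

The rule, applied to this pair, misses by 0.3 kcal/mol, within the 0.7 kcal/mol allowed; the ranking is the same both times: the methoxycarbonyl member lies lower in electronic energy and in free energy.

How often such an estimate holds was counted on some computed cases of the class; for further cases it may hold less often.

The def2-SVP basis is too small for the bonds of oxidised sulfur. B3LYP-D3(BJ)/def2-SVP puts the electronic reaction energies too high: on the same geometries ωB97M-V/def2-TZVP gives +11.7 kcal/mol for the 2-methoxyphenyl member and +9.9 kcal/mol for the methoxycarbonyl member. In free energy that makes -4.5 kcal/mol for the 2-methoxyphenyl member and -6.0 kcal/mol for the methoxycarbonyl member, which is downhill, not uphill.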